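Bonds to make and break, by label, on `O=[C:5]1[CH2:9][C@:4](c2ccncc2)(C(F)(F)F)[O:1]1>>O=[C:5]=[CH2:9].FC(F)(F)[C:4](c1ccncc1)=[O:1]`: C9-C4 and O1-C5 break. The step drawn here, read from left to right, is a [2+2] cycloreversion of a beta-lactone to a ketene and a carbonyl compound.

The reactant, `O=[C:5]1[CH2:9][C@:4](c2ccncc2)(C(F)(F)F)[O:1]1`, is one molecule built on a four-membered ring of one oxygen and three carbons. C5 is the carbonyl carbon of the lactone: it carries the oxygen outside the ring by a double bond, and its ring neighbours are O1 and the methylene carbon C9. C9 carries two hydrogens and links C5 to C4. C4 is bonded to O1 as well, and beyond its two ring bonds it bears a trifluoromethyl group and a pyridine ring, attached through the ring carbon opposite the ring nitrogen. C4 is drawn as a stereocentre with a defined configuration.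

The right side has two separate molecules, with no bond between them. One is ketene, `[CH2:9]=[C:5]=O`, made of C9, C5 and the oxygen on C5: the methylene end C9 is joined to C5, and C5 to its oxygen, each by a double bond. The other is the ketone `[O:1]=[C:4](c1ccncc1)C(F)(F)F`, with C4 as its carbonyl carbon and O1 as its carbonyl oxygen. As drawn, C4 has three neighbours on this side and is a stereocentre no longer.

Two pairs of atoms end up with a new second bond. C9-C5 rises to a double bond, and C4-O1 rises to a double bond. In the ring of the reactant, these two edges lie between the two edges that break.

All energies are electronic energies in the gas phase; only the level of the energy changes: the geometries are those of B3LYP-D3(BJ)/def2-SVP; a reaction energy is the difference between the separate, relaxed molecules of the two sides. From M06-2X/def2-TZVP to ωB97M-V/def2-TZVP this step's reaction energy goes from 31.6 kcal/mol to 33.3 kcal/mol, a shift of +1.7 kcal/mol. Within the class, over 167 counted steps, the median shift is +1.6 kcal/mol and eight of ten fall between +1.0 kcal/mol and +2.1 kcal/mol; among those counted, this step lies inside that span. As to a further step of the class, add 1.6 kcal/mol to the value at M06-2X/def2-TZVP, and the result estimates its reaction energy at ωB97M-V/def2-TZVP, give or take 0.6 kcal/mol (how far the span above reaches from its median); the margin tells how well the one level can stand in for the other in this class, not how accurate either is. Worked on this step, 31.6 kcal/mol plus 1.6 kcal/mol makes 33.2 kcal/mol, against 33.3 kcal/mol at ωB97M-V/def2-TZVP; the difference, 0.1 kcal/mol, is inside the margin.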